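Look at the drawing with me and read off the reacting atoms: `C[C:4]1(C)[N:2]=[N:8][C:6](CCC#N)(CCC#N)[S:7]1>>C[C:4](C)=[S+:7][C-:6](CCC#N)CCC#N.[N:2]#[N:8]`. What sits on them? C4 carries two methyl groups, C6 carries two identical chains, each of two methylene units ending in a cyano group, and S7 stands between these two carbons with no further substituent. The step drawn here, read from left to right, is a loss of dinitrogen from a 2,5-dihydro-1,3,4-thiadiazole to a reactive thiocarbonyl ylide, which goes on to a thiirane in the Barton-Kellogg olefination.

Start with the reactant. It is a five-membered ring that runs C4, N2, N8, C6, S7 and back to C4, and neither C4 nor C6 bears a hydrogen. N2 and N8 are joined by a double bond, and each of them has one carbon partner. Which bonds must break? Two of them: C4-N2 and N8-C6, the links that tie the nitrogen pair to the ring carbons. What leaves? The pair N2 and N8, as dinitrogen, in which N2-N8 is drawn as a triple bond. And what becomes of the three atoms left behind? They make an open three-atom unit, C4, S7, C6. C4-S7 rises to a double bond, and S7 bears a formal positive charge. C6 has three partners in the drawing, S7 and its two chains, and bears the formal negative charge. The ylide as drawn is neutral overall, as the reactant is, with its two charges on neighbouring atoms.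

Every barrier is taken from the reactant at its lowest located minimum; the geometries are those optimised in the gas phase, and a solvent model enters by single-point energies on them; the level is B3LYP-D3(BJ)/def2-SVP throughout, and the kind of energy is electronic. For this step the calculation gives a barrier of 32.1 kcal/mol in a conductor-like polarizable continuum model of acetonitrile and of 32.5 kcal/mol in the SMD (solvation model based on density) continuum model of acetonitrile, a shift of +0.4 kcal/mol with the change of model. Taking the 33 counted steps of the class together, the same change of model shifts the barrier by +0.9 kcal/mol in the median, and by +0.4 kcal/mol to +1.2 kcal/mol in eight of ten; this step is one of the counted; it lies at the lower edge of that span. Should a further step of the class come up, the class's rule gives that step's barrier in the SMD model of acetonitrile as the one in the conductor-like model of acetonitrile plus 0.9 kcal/mol, in most cases within 0.5 kcal/mol (so far does the span reach from its median); no error of a continuum model is in that margin, only the spread of the shift; more than half of the median shift is margin here (0.5 kcal/mol of 0.9 kcal/mol): the direction carries to a further step, the size much less so. This step's barrier by the rule is 32.1 kcal/mol plus 0.9 kcal/mol, which is 33.0 kcal/mol; in the SMD model of acetonitrile the calculation finds 32.5 kcal/mol, a distance of 0.5 kcal/mol, inside the margin; had nothing been added, only 0.4 kcal/mol would lie between the two: this step is served better without the rule.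

How often such an estimate holds was counted on some computed cases of the class; for further cases it may hold less often.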